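Look at the groups on the reacting atoms in the step as drawn, `C[C:2]#[N+:9][N-:4][C:3](c1cccc(Cl)c1)=[CH2:1]>>C[C:2]1=[N:9][N:4]=[C:3](c2cccc(Cl)c2)[CH2:1]1`: C2 carries a methyl group, C3 carries a meta-chlorophenyl group, and C1 is a methylene end with two hydrogens. As drawn, from left to right, this step is a 1,5-electrocyclisation of an N-vinyl nitrile imine.

What exactly is the reactant? You can read it as an open chain of five heavy atoms in a row: C2, N9, N4, C3, C1. C2 is joined to N9 by a triple bond. N9 carries the formal positive charge, and its neighbour N4 carries the formal negative charge. N4 is joined to C3 by a single bond, and C3 and C1 share a double bond. The methyl group and the aryl group hang on this chain, one at C2 and one at C3.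

What has to happen? The two ends of the chain have to meet, so C2-C1 forms. That is the one new bond in the drawing, and nothing breaks. Which other bonds change as drawn? C3-C1 drops to a single bond, N4-C3 rises to a double bond, and C2-N9 drops to a double bond. And N4-N9? You see it drawn as a single bond on both sides, so the drawing gives you no change to name there. Does any hydrogen move? None does, and the chlorine stands outside these changes.

What do you get? The product is `C[C:2]1=[N:9][N:4]=[C:3](c2cccc(Cl)c2)[CH2:1]1`, a ring of five atoms with no formal charge, closed by the new bond, in which C1 is now a methylene group between C2 and C3.

The geometries come from B3LYP-D3(BJ)/def2-SVP; the barriers, electronic energies in the gas phase, count from the reactant at its lowest located minimum. From B3LYP-D3(BJ)/def2-SVP to ωB97M-V/def2-TZVP this step's barrier goes from 17.2 kcal/mol to 14.3 kcal/mol: by -2.9 kcal/mol. Among the 100 steps of its class computed alike the median move is -3.4 kcal/mol; between -4.6 kcal/mol and -2.9 kcal/mol lie eight of ten: this step lies at the upper edge of that span. Add the class's median to a barrier at B3LYP-D3(BJ)/def2-SVP: in eight of ten or more of these steps the sum lay within 1.2 kcal/mol of the barrier at ωB97M-V/def2-TZVP; on a next step of the class allow for as much. On this step itself 17.2 kcal/mol with the median added gives 13.8 kcal/mol, 0.5 kcal/mol from the 14.3 kcal/mol at ωB97M-V/def2-TZVP: within that allowance; with nothing added the two barriers lie 2.9 kcal/mol apart; this step is one of the 100 steps counted.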